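For the step `COC[c:6]1nc[cH:3][n:9][n:4]1.Fc1ccc([C:7]#[CH:1])cc1>>COC[c:6]1nc[cH:3][c:7](-c2ccc(F)cc2)[cH:1]1.[N:9]#[N:4]`, what barrier do two calculations on one set of geometries give, does this step go with its class, and what allowance does a next step of that class need?

The triazine is a six-membered ring of three nitrogen and three carbon atoms. Its reacting carbon C6 bears a methoxymethyl group and stands between N4 and the unlabelled ring nitrogen. The other reacting carbon, C3, bears one hydrogen and stands between N9 and the unlabelled ring carbon. N4 and N9 are bonded to each other, and the unlabelled ring carbon is bonded to the unlabelled ring nitrogen, which gives two links between C6 and C3. In the alkyne, C7 bears a phenyl ring with fluorine in the para position, and the terminal carbon C1 bears one hydrogen.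

As drawn, from left to right, this step is a Diels-Alder reaction of a triazine or pyridazine with an alkyne in which dinitrogen leaves in the same kinetic step.

From the saddle point the path followed at this level leads down to the aromatic ring and dinitrogen and passes the bicyclic adduct's geometry without stopping at a minimum.

Two bonds form, C6-C1 and C3-C7, and each joins a ring carbon of the triazine to a carbon of the alkyne. Two bonds break, C6-N4 and N9-C3, and these take N4 and N9 out of the ring. The N4-N9 bond is the triple bond of the departing dinitrogen. C1-C7, a triple bond in the alkyne, is a ring bond in the product. The new ring is a pyridine in which C1 and C7 stand where N4 and N9 stood: C6 bears the methoxymethyl group, C1 a hydrogen, C7 the para-fluorophenyl group and C3 a hydrogen.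

Both barriers are electronic energies in the gas phase, counted from the separated molecules, on geometries from B3LYP-D3(BJ)/def2-SVP.

From M06-2X/def2-TZVP to ωB97M-V/def2-TZVP this step's barrier goes from 21.9 kcal/mol to 21.2 kcal/mol: by -0.7 kcal/mol.

In its class the 296 steps computed alike have a median move of -0.5 kcal/mol; eight of ten of those steps lie between -1.0 kcal/mol and -0.1 kcal/mol: this step lies inside that span.

The class's median move, -0.5 kcal/mol, is slight, and the allowance is what counts; on a next step computed alike the M06-2X/def2-TZVP barrier and the class's median together estimate the barrier that ωB97M-V/def2-TZVP would give, allowance 0.5 kcal/mol: among the steps counted the allowance covered eight of ten or more.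

Before anything is added, this step's two barriers stand 0.7 kcal/mol apart; with the median added the sum reads 21.4 kcal/mol and misses by 0.2 kcal/mol: within the allowance.

The 296 steps counted do not include this step.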